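Exam question: for the reaction `C1COC([C@@H:6]([CH:3]=[CH2:8])[S:7][C:2]#[N:9])O1>>C1COC(/[CH:6]=[CH:3]/[CH2:8][N:9]=[C:2]=[S:7])O1`, state which bonds change, in what sequence, and how high the barrier stands.

On the reactant side, C6 carries the dioxolane ring through its acetal carbon, along with the sulfur S7 and the vinyl group whose double bond is C3-C8. S7 in turn carries the cyano group, with C2 joined to N9, and C8 is a bare methylene end. Comparing the two sides of the drawing, N9-C8 forms and S7-C6 breaks. C3-C8 drops to a single bond, C6-C3 rises to a double bond, C2-N9 drops from a triple to a double bond, and C2-S7 rises to a double bond.

The step drawn here, read from left to right, is a [3,3]-sigmatropic rearrangement of an allylic cyanate or thiocyanate to an isocyanate or isothiocyanate.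

From these structures one would expect the acetal carbon on C6 to help S7-C6 stretch, and sulfur should be a readily departing partner. The forecaster reasoned that the nitrogen of the cyano group would be a weak nucleophile toward C8, so N9-C8 should lag behind. The forecaster concluded that the cleavage would run ahead of the new bond, with no intermediate and a single stage. The forecaster argued that a step running downhill with a weak breaking bond would place the transition state roughly midway along the path. The weak breaking bond was thought to keep the barrier within thermal reach.

The setting, unless another is named: electronic energy, B3LYP-D3(BJ)/def2-SVP, the gas phase, with a barrier measured from the minimum at the reactant end of the path. Bond orders are Wiberg bond orders in the IAO basis and charges are IAO charges.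

Start with the two bonds N9-C8 and S7-C6 on the climb. The point at 26% of the stretch of the path in which the bonds change has an electronic energy at B3LYP-D3(BJ)/def2-SVP in the gas phase of 12.5 kcal/mol above the minimum at the reactant end of the path, with 2.50 Å for N9-C8 (bond order 0.10), 2.32 Å for S7-C6 (0.58).

Where does the transition state lie? The blind forecast that the transition state would be central holds: early or late is judged here by the bond orders: on average the two forming and breaking bonds have come 49% of their way at the transition state (early under 40%, late over 60%), which makes it central; the place on the way, in per cent of the stretch, is a second measure.

In what sequence do the two bonds change? The blind forecast that S7-C6 would change before N9-C8 along the path holds: along the path N9-C8 lags behind S7-C6. In the calculation, S7-C6 reaches half of its change at 37% of the stretch of the path in which the bonds change, while N9-C8 reaches half of its change at 59% of that stretch.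

How high is the barrier? The calculation gives a barrier that comes to 25.5 kcal/mol above the minimum at the reactant end of the path, in electronic energy at ωB97M-V/def2-TZVP//B3LYP-D3(BJ)/def2-SVP in the gas phase. The path itself has a barrier that comes to 16.5 kcal/mol above the minimum at the reactant end of the path, in electronic energy at B3LYP-D3(BJ)/def2-SVP in the gas phase. The blind forecast of 27.0 kcal/mol for the barrier in electronic energy above the minimum at the reactant end of the path at B3LYP-D3(BJ)/def2-SVP in the gas phase lies 10.5 kcal/mol over the calculated value.

The blind forecast that the path would run in one stage holds: the path has a single stage.

Now look again at N9-C8 and S7-C6 on the other side of the barrier. The point at 75% of the stretch of the path in which the bonds change has an electronic energy at B3LYP-D3(BJ)/def2-SVP in the gas phase of 7.0 kcal/mol above the minimum at the reactant end of the path, with 1.63 Å for N9-C8 (bond order 0.79), 2.80 Å for S7-C6 (0.08). The point at 75% of that stretch is not the path's end: its energy stands 18.4 kcal/mol above the minimum at the product end of the path. The step has a reaction energy of -11.4 kcal/mol between the minima at the two ends of the path, in electronic energy at B3LYP-D3(BJ)/def2-SVP in the gas phase. With the geometries unchanged, a better level, ωB97M-V/def2-TZVP, gives this step a reaction energy of -4.0 kcal/mol.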